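Exam question: trace the step below along its path, from the reactant end to the product end, and state how high its barrier is. The reaction as drawn is `C[C:3]1(C)[CH2:4][CH:6]=[N:2]1>>C[C:3](C)=[N:2][CH:6]=[CH2:4]`.

The answer starts at the reactant end with `C[C:3]1(C)[CH2:4][CH:6]=[N:2]1`. This is a four-membered ring of three carbons and one nitrogen. Going round it, N2 is bonded to C3, C3 to C4, C4 to C6, and C6 back to N2 by a double bond. C3 carries two methyl groups and no hydrogen, C4 is a methylene carbon, and C6 carries one hydrogen. The other side of the arrow is `C[C:3](C)=[N:2][CH:6]=[CH2:4]`, a chain with no ring. There C3 carries the same two methyl groups and is double-bonded to N2, N2 is singly bonded to C6, and C6 is double-bonded to C4, which is now a terminal methylene carbon. N2 carries no hydrogen on either side of the arrow. Reading one drawing against the other, C4-C3 breaks and no new bond forms between atoms that were apart. N2-C3 rises to a double bond, C4-C6 rises to a double bond, and C6-N2 drops to a single bond.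

The step drawn here, read from left to right, is a four-electron ring opening of a 1-azetine.

What follows is electronic energy at B3LYP-D3(BJ)/def2-SVP in the gas phase wherever nothing else is named, with each barrier counted from the minimum at the reactant end of the path. Bond orders are Wiberg bond orders in the IAO basis.

The bond to follow along the whole path is C4-C3, and the atoms to look at are C3 and C4. 2% into the stretch of the path in which the bonds change, the electronic energy at B3LYP-D3(BJ)/def2-SVP in the gas phase stands at 13.5 kcal/mol above the minimum at the reactant end of the path; C4-C3 is 1.78 Å long (bond order 0.91).

Where does the transition state lie? The transition state lies at 46% of the stretch of the path in which the bonds change. What do C3 and C4 look like at that point? 46% into the stretch of the path in which the bonds change, the electronic energy at B3LYP-D3(BJ)/def2-SVP in the gas phase stands at 34.7 kcal/mol above the minimum at the reactant end of the path; C4-C3 is 2.17 Å long (bond order 0.52).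

How high is the barrier? The calculation gives a barrier in electronic energy above the minimum at the reactant end of the path at B3LYP-D3(BJ)/def2-SVP in the gas phase that comes to 34.7 kcal/mol. Beside it stands a barrier in electronic energy above the minimum at the reactant end of the path at ωB97M-V/def2-TZVP//B3LYP-D3(BJ)/def2-SVP in the gas phase that comes to 38.3 kcal/mol.

How far has the bond change come at the transition state? Judged by how far the bond change has come at the transition state, 48% (under 40% early, over 60% late), the transition state is central; the per cent of the stretch says where it lies on the way, which is another measure. At which point of the stretch is C4-C3 half changed? C4-C3 is half changed at 47% of the stretch of the path in which the bonds change. The path has a single stage.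

Beyond the transition state, C4 and C3 remain the atoms to look at. 94% into the stretch of the path in which the bonds change, the electronic energy at B3LYP-D3(BJ)/def2-SVP in the gas phase stands at 16.2 kcal/mol above the minimum at the reactant end of the path; C4-C3 is 2.56 Å long (bond order 0.11). The point at 94% of that stretch is not the path's end: its energy stands 25.1 kcal/mol above the minimum at the product end of the path. The step comes out with a reaction energy in electronic energy between the minima at the two ends of the path at B3LYP-D3(BJ)/def2-SVP in the gas phase that comes to -8.9 kcal/mol.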